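`n1([n:2][cH:5]c2c(nc(C(C)C)n2c1=O)C)CC.[CH2:9]([Br:7])C=C`

N2-C9 and C9-Br7 are the two bonds at stake in `n1([n:2][cH:5]c2c(nc(C(C)C)n2c1=O)C)CC.[CH2:9]([Br:7])C=C>>[n+:2]1([CH2:9]C=C)n(CC)c(=O)n2c(C(C)C)nc(C)c2[cH:5]1.[Br-:7]`: N2-C9 forms and C9-Br7 breaks. What happens here is a substitution of halide by a pyridine-type nitrogen. In the substrate, N2 sits in the ring between C5 and the nitrogen that bears the ethyl group, and it carries no charge. In the product, N2 bears the allyl group and a formal positive charge, and Br7 has left as bromide.

How high is the barrier to this step? And when someone hands me one number for it, which number am I holding? What kind of energy is it, and where does the count begin?

To fix the terms, numbers mean gas-phase electronic energy, measured from the isolated molecules, where nothing else is named. The neural network potential OrbMol v2 provided structures and energies. On those terms, the substrate and the allyl bromide face a barrier of 34.9 kcal/mol above the separated molecules, in electronic energy. A single initial conformer stands behind the barrier.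

The treatment of low modes after Grimme gives each vibration an entropy between that of a harmonic oscillator and that of a free rotor, closer to the rotor the softer the vibration, while zero-point energy and enthalpy stay harmonic. The barrier measured from the isolated molecules goes up by 14.0 kcal/mol as free energy (1 atm, 298 K, low modes treated after Grimme) takes the place of electronic energy. That puts the same saddle point at a barrier of 48.9 kcal/mol above the separated molecules, in free energy.

Now the other question, where the count begins. The two reactants can be taken apart from each other, or taken as one associated pair. Taken as a pair, they face a barrier of 41.1 kcal/mol above the complex of the two partners, in electronic energy. Counting from the complex of the two partners instead of the isolated molecules adds 6.2 kcal/mol to the electronic barrier. The final number for this one saddle point is a barrier of 42.5 kcal/mol above the complex of the two partners, in free energy. The potential stands in for ωB97M-V/def2-TZVPD.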